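`FC(F)(F)[C:3]1=[CH:1][CH2:9]O[CH2:4]1`

The question: what does the group on C3 do to the barrier when a ring gives up a molecule of hydrogen, with trifluoromethyl in `FC(F)(F)[C:3]1=[CH:1][CH2:9]O[CH2:4]1` and 2-chlorophenyl in `Clc1ccccc1C1=CCOC1`?

Start from the drawn structures. Each reactant is a five-membered ring with one oxygen and one carbon-carbon double bond. C3 carries the varied group and has no hydrogen to give up. H4 leaves from C4, which is bonded directly to C3, and H9 leaves from C9, which is bonded to C1 and the ring oxygen. H9-H4 forms, while H9-C9 and C4-H4 break. C3-C4 and C9-C1 each rise to a double bond, and C1-C3 drops to a single bond. So the group stands on an atom that keeps its hydrogen-free position but changes both ring bonds, next to a carbon that gives up a hydrogen.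

The forecaster reasoned that a group able to conjugate with the ring's developing pi system should stabilise the transition state more than the starting double bond. The 2-chlorophenyl group was thought to be such a group. The forecaster expected no such help from the trifluoromethyl group. The forecaster mistakenly judged the reacting bonds remote from the group, which in fact stands on the reacting double bond at C3, and it judged the step not strongly polar. It expected the 2-chlorophenyl member to have the lower barrier, and it guessed a size for the gap.

What follows is electronic energy at ωB97M-V/def2-TZVP on geometries from B3LYP-D3(BJ)/def2-SVP in the gas phase wherever nothing else is named, with each barrier counted from the reactant at its lowest located minimum. On the order of the two members, the blind forecast that the 2-chlorophenyl member would have the lower barrier holds: the barrier in electronic energy above the reactant at its lowest located minimum at ωB97M-V/def2-TZVP//B3LYP-D3(BJ)/def2-SVP in the gas phase for the trifluoromethyl member, 54.7 kcal/mol, is higher than that for the 2-chlorophenyl member, 53.1 kcal/mol. The blind forecast of 1.5 kcal/mol for the gap by which the 2-chlorophenyl member would lie below the other, both barriers taken in electronic energy above the reactant at its lowest located minimum at ωB97M-V/def2-TZVP//B3LYP-D3(BJ)/def2-SVP in the gas phase, came out 0.1 kcal/mol too small, which counts as a hit. In the calculation, the barrier in electronic energy above the reactant at its lowest located minimum at ωB97M-V/def2-TZVP//B3LYP-D3(BJ)/def2-SVP in the gas phase of the trifluoromethyl member lies 1.6 kcal/mol above that of the 2-chlorophenyl member.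

How do the two transition states compare, bond by bond? For what follows, by bond order is meant the Wiberg bond order in the IAO basis, at B3LYP-D3(BJ)/def2-SVP. The bonds to ask about are the two that break: C4-H4, on the carbon beside the group, then H9-C9, across the ring oxygen. H9-C9 at the transition state of the trifluoromethyl member, 1.52 Å, and C4-H4, 1.50 Å, are about the same. At the transition state of the trifluoromethyl member, H9-C9 and C4-H4 are about equally far along. H9-C9 and C4-H4 are about equally far along at the transition state of the 2-chlorophenyl member. Setting the members side by side, the two members are about the same in the H9-H4 distance, the H9-C9 distance, the C4-H4 distance, the share of its change in bond order that H9-H4 has made, the share of its change in bond order that H9-C9 has made and the share of its change in bond order that C4-H4 has made, all at the transition state. Along the path, the transition state is central in both members.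

Where the step ends, the reaction energy in electronic energy between the separate, relaxed molecules of the two sides at ωB97M-V/def2-TZVP//B3LYP-D3(BJ)/def2-SVP in the gas phase for the 2-chlorophenyl member, 13.8 kcal/mol, and that for the trifluoromethyl member, 14.1 kcal/mol, are about the same. For the method of the geometries themselves, the barrier in electronic energy above the reactant at its lowest located minimum at B3LYP-D3(BJ)/def2-SVP in the gas phase for the trifluoromethyl member, 51.8 kcal/mol, is higher than that for the 2-chlorophenyl member, 50.4 kcal/mol.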